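Question: for the step `CC(=O)N(C)[c:7]1[c:4]([O:10][CH2:8][CH:5]=[CH2:6])cc[cH:11][cH:2]1>>CC(=O)N(C)[C@:7]1([CH2:6][CH:5]=[CH2:8])[C:4](=[O:10])C=C[CH:11]=[CH:2]1`, how high is the barrier at each level of theory when all levels share one set of geometries?

In the reactant, a six-membered carbon ring carries two neighbouring substituents. C4 bears the oxygen O10, and O10 bears the allyl group, with C8 as the methylene end on oxygen, C5 in the middle and C6 as the terminal alkene carbon. C7, the ring carbon next to C4, bears an amide nitrogen that also holds a methyl and an acetyl group. On its other side C7 is bonded to C2, and C2 to C11. In the product, C7 has four bonds to carbon and nitrogen: to C4, to C2, to the amide nitrogen and to C6 of the allyl chain. C4 is now a ketone carbon.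

As drawn, C7-C6 forms and O10-C8 breaks. C4-O10 and C8-C5 each rise to a double bond, and C5-C6 drops to a single bond. In the ring, C7-C4 and C2-C7 drop to single bonds, and C11-C2 rises to a double bond. As drawn, from left to right, this step is a Claisen-type [3,3]-sigmatropic rearrangement of an allyl vinyl or allyl aryl ether, sulfide or amine.

The saddle point has a ring of six atoms, C4, O10, C8, C5, C6 and C7, in the boat shape. This saddle point and the minima on both sides were optimised at B3LYP-D3(BJ)/def2-SVP in gas phase, and every other level is a single point on those geometries. What barrier does each level give, what reaction energy, and by how much does each barrier differ from the one at the geometry's own level?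

The level is B3LYP-D3(BJ)/def2-SVP in the gas phase, the energies are given in electronic energy and a barrier is counted from the reactant at its lowest located minimum, unless something else is named. The calculation gives a 38.1 kcal/mol barrier at B3LYP-D3(BJ)/def2-SVP in the gas phase, in electronic energy, above the reactant at its lowest located minimum. The first single point brings a 43.2 kcal/mol barrier at B3LYP/6-31G(d)//B3LYP-D3(BJ)/def2-SVP in the gas phase, in electronic energy, above the reactant at its lowest located minimum. The second comes to a 37.0 kcal/mol barrier at B3LYP-D3(BJ)/def2-TZVP//B3LYP-D3(BJ)/def2-SVP in the gas phase, in electronic energy, above the reactant at its lowest located minimum. The third yields a 46.5 kcal/mol barrier at M06-2X/6-31G(d)//B3LYP-D3(BJ)/def2-SVP in the gas phase, in electronic energy, above the reactant at its lowest located minimum. The fourth stands at a 42.5 kcal/mol barrier at PBE0-D3(BJ)/def2-SVP//B3LYP-D3(BJ)/def2-SVP in the gas phase, in electronic energy, above the reactant at its lowest located minimum. The fifth has a 41.8 kcal/mol barrier at PBE0-D3(BJ)/def2-TZVP//B3LYP-D3(BJ)/def2-SVP in the gas phase, in electronic energy, above the reactant at its lowest located minimum.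

Now the reaction energies, in the same order. The computed value on the optimised minima is a 16.6 kcal/mol reaction energy at B3LYP-D3(BJ)/def2-SVP in the gas phase, in electronic energy, between the reactant and the product, each at its lowest located minimum. The first single point brings a 20.0 kcal/mol reaction energy at B3LYP/6-31G(d)//B3LYP-D3(BJ)/def2-SVP in the gas phase, in electronic energy, between the reactant and the product, each at its lowest located minimum. The second comes to a 16.2 kcal/mol reaction energy at B3LYP-D3(BJ)/def2-TZVP//B3LYP-D3(BJ)/def2-SVP in the gas phase, in electronic energy, between the reactant and the product, each at its lowest located minimum. The third yields a 16.9 kcal/mol reaction energy at M06-2X/6-31G(d)//B3LYP-D3(BJ)/def2-SVP in the gas phase, in electronic energy, between the reactant and the product, each at its lowest located minimum. The fourth stands at a 16.9 kcal/mol reaction energy at PBE0-D3(BJ)/def2-SVP//B3LYP-D3(BJ)/def2-SVP in the gas phase, in electronic energy, between the reactant and the product, each at its lowest located minimum. The fifth has a 16.7 kcal/mol reaction energy at PBE0-D3(BJ)/def2-TZVP//B3LYP-D3(BJ)/def2-SVP in the gas phase, in electronic energy, between the reactant and the product, each at its lowest located minimum.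

How large is each shift of the barrier? Taking the levels in the same order, set against B3LYP-D3(BJ)/def2-SVP, B3LYP/6-31G(d)//B3LYP-D3(BJ)/def2-SVP raises the barrier, counted from the reactant at its lowest located minimum, by 5.1 kcal/mol; both barriers are in electronic energy in the gas phase. Next, set against B3LYP-D3(BJ)/def2-SVP, M06-2X/6-31G(d)//B3LYP-D3(BJ)/def2-SVP raises the barrier, counted from the reactant at its lowest located minimum, by 8.4 kcal/mol; both barriers are in electronic energy in the gas phase. For the third comparison, set against B3LYP-D3(BJ)/def2-SVP, PBE0-D3(BJ)/def2-SVP//B3LYP-D3(BJ)/def2-SVP raises the barrier, counted from the reactant at its lowest located minimum, by 4.4 kcal/mol; both barriers are in electronic energy in the gas phase. Finally, set against B3LYP-D3(BJ)/def2-SVP, PBE0-D3(BJ)/def2-TZVP//B3LYP-D3(BJ)/def2-SVP raises the barrier, counted from the reactant at its lowest located minimum, by 3.7 kcal/mol; both barriers are in electronic energy in the gas phase.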